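Reading the groups at the reacting atoms off the drawing: `CC[C@@H]1[C@@H]([N+](=O)[O-])[C@@H:7]2[N:4]=[N:5][C@@:1]1(C)[N:9]=[N:8]2>>CC[C@@H]1[C@@H]([N+](=O)[O-])[CH:7]=[N:4][N:5]=[C:1]1C.[N:8]#[N:9]`. As drawn, from left to right, this step is a retro-Diels-Alder loss of dinitrogen from the bicyclic adduct of an azine and an alkene.

The left side is one molecule, a cage with C1 and C7 as its bridgeheads. Three two-atom bridges join them: N4 and N5, N9 and N8, and a pair of bonded carbons. C1 carries a methyl group and no hydrogen, and C7 carries one hydrogen. The bridge carbon bonded to C1 bears an ethyl group, and the bridge carbon bonded to C7 bears a nitro group. The right side has two molecules. One is a six-membered ring of four carbons and two nitrogens; the other is dinitrogen, made up of N8 and N9. Two bonds break, C1-N9 and N8-C7, and no two atoms that were apart on the left are joined on the right. N9-N8, drawn double in the cage, is drawn triple in dinitrogen. In the ring, C1-N5 rises to a double bond, C7-N4 rises to a double bond, and N4-N5 drops to a single bond. The methyl group stays on C1 and the hydrogen on C7, now both at double-bonded ring carbons.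

One set of geometries, optimised at B3LYP-D3(BJ)/def2-SVP, serves both levels; electronic energies in the gas phase are used throughout; a reaction energy is the difference between the separate, relaxed molecules of the two sides. The reaction energy of this step is -38.8 kcal/mol at B3LYP/def2-SVP, -33.2 kcal/mol at B3LYP-D3(BJ)/def2-SVP; that is a shift of +5.6 kcal/mol. In this class, with 538 steps counted, the shift has a median of +5.4 kcal/mol, eight of ten from +4.8 kcal/mol to +5.9 kcal/mol; this step, one of those counted, lies inside that span. For a further step in this class, the reaction energy at B3LYP-D3(BJ)/def2-SVP is estimated as the one at B3LYP/def2-SVP plus 5.4 kcal/mol, usually to within 0.6 kcal/mol, as far as that span reaches from the median; such a margin covers the move from one level to the other and says nothing of the error left at the second. Applied to this step, the rule turns -38.8 kcal/mol into -33.4 kcal/mol (plus 5.4 kcal/mol); the calculation at B3LYP-D3(BJ)/def2-SVP has -33.2 kcal/mol, a gap of 0.2 kcal/mol, inside the margin.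

How often such an estimate holds was counted on some computed cases of the class; for further cases it may hold less often.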